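Across `[H]/N=[C:3](\N)[N:4](C)[C:8](C)=[CH2:5]>>[H]/N=[C:3](\N)[CH2:5]/[C:8](C)=[N:4]/C`, the bond C3-C5 has to be made and the bond N4-C3 has to be broken. By its class are meant the steps of two public data sets, computed anew, that share its pattern of bonds formed, broken and changed in order between the same elements.

What is the reactant? It is a single open-chain molecule, a guanidine. C3 is the guanidine carbon, and it carries three nitrogens: an imine nitrogen with one hydrogen, an amino nitrogen, and N4. N4 carries no hydrogen. It bears C3, a methyl group and C8.

What sits at the carbon end of the step? C8 bears a methyl group and stands in a double bond to C5, a methylene end with two hydrogens. The atoms N4, C8 and C5 make up an enamine unit, and C3 hangs on its nitrogen.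

Which bonds change between these atoms? C3-C5 forms, a new carbon-carbon bond, and N4-C3 breaks. N4-C8 rises to a double bond, and C8-C5 drops to a single bond. At the saddle point the reacting atoms C3, N4, C8 and C5 form a ring of four atoms.

Which parts stay as drawn? The imine and amino nitrogens remain on C3, each with its hydrogens, and both methyl groups remain where they stand. All hydrogens keep their atoms, and the product is an isomer of the reactant.

What is new in the product? C5 is now a methylene group linking C3 and C8, which makes C3 the carbon of an amidine. N4 is now an imine nitrogen, bearing its methyl group and a double bond to C8.

On geometries from B3LYP-D3(BJ)/def2-SVP throughout: electronic energies in the gas phase, with barriers from the minimum at the reactant end of the path. 63.7 kcal/mol at M06-2X/def2-TZVP, 62.1 kcal/mol at ωB97M-V/def2-TZVP: this step's barrier moves by -1.6 kcal/mol between the two. Eight of ten of the 196 steps of its class computed alike show a move between -2.2 kcal/mol and 0.0 kcal/mol, with a median of -1.6 kcal/mol: this step lies inside that span. In eight of ten or more of these steps the class's median, added to the barrier at M06-2X/def2-TZVP, gave the barrier at ωB97M-V/def2-TZVP to within 1.6 kcal/mol: on a next step of the class computed alike allow for that much. For this step too the sum came within the allowance: 62.1 kcal/mol, 0.0 kcal/mol from its barrier at ωB97M-V/def2-TZVP; taken as it is, the barrier at M06-2X/def2-TZVP misses that at ωB97M-V/def2-TZVP by 1.6 kcal/mol; this step is itself among the 196 steps counted.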